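Which bonds change in this step, and how far is its barrier corrected?

The ring in which the bonds change is the one drawn on the left of the reaction: `COC[C@@H:5]1[CH:2]=[CH:1][CH2:3][O:7][S@:4]1=O>>COC/[CH:5]=[CH:2]/[CH:1]=[CH2:3].O=[S:4]=[O:7]`. The step drawn here, read from left to right, is a retro-hetero-Diels-Alder loss of sulfur dioxide from a sultine to a diene. That ring has six members: S4, O7, C3, C1, C2 and C5, closing back on S4. S4 is the sulfur of the sultine; it bears an oxygen outside the ring by a double bond, and within the ring it is joined to O7 and to C5. C3 is a methylene carbon between O7 and C1. C1 and C2 carry one hydrogen each and share the carbon-carbon double bond of the ring. C5 bears one hydrogen and the methoxymethyl group. Two bonds break: C5-S4 and C3-O7. C5-C2 rises to a double bond, C1-C3 rises to a double bond, C2-C1 drops to a single bond, and O7-S4 rises to a double bond. The products are an open-chain diene, with C3 as its methylene end and the methoxymethyl group on C5 across a trans double bond, and sulfur dioxide, in which S4 bears two oxygens.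

The two barriers told here count from the reactant at its lowest located minimum; in this class one molecule passes through the saddle point; all at B3LYP-D3(BJ)/def2-SVP in the gas phase, the geometries and harmonic frequencies too. No vibration is ever at rest; what all of them keep at absolute zero is the zero-point energy, and its change enters the barrier. In electronic energy the barrier is 20.7 kcal/mol, with zero-point energy 18.8 kcal/mol: this step's correction comes to -1.9 kcal/mol. 324 steps of the class are counted: their median correction is -1.7 kcal/mol, and four of five run from -1.9 kcal/mol to -1.5 kcal/mol; this step's correction lies at the lower end of that range. With 1.7 kcal/mol taken off, the electronic barrier met the barrier with zero-point energy within 0.2 kcal/mol in at least four of five counted steps; the same serves for a further step of the class. The rule's answer for this step is 19.0 kcal/mol, the calculated barrier 18.8 kcal/mol; they part by 0.2 kcal/mol: inside the margin.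

How often such an estimate holds was counted on some computed cases of the class; for further cases it may hold less often.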